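`C[C:2](=O)[O:4]/[CH:8]=[C:7](/CC#N)[C:6](C)=[O:3]>>C[C:2](=O)[O:3]/[C:6](C)=[C:7](/CC#N)[CH:8]=[O:4]`

`C[C:2](=O)[O:4]/[CH:8]=[C:7](/C1CCC1)[C:6](C)=[O:3]>>C[C:2](=O)[O:3]/[C:6](C)=[C:7](/C1CCC1)[CH:8]=[O:4]`

The pair shown is made of two reactions of a single class: from left to right as drawn, a 1,5-shift of an acyl group between the two oxygens of an enol ester of a 1,3-dicarbonyl compound each time.

Single change between the two: the group on C7, a cyanomethyl group in the cyanomethyl member and a cyclobutyl ring in the cyclobutyl member, joined to C7 through its methylene carbon in the one and through a ring carbon in the other. Left-hand side, both members: an enol ester. The acetyl carbon C2 is bonded to O4, O4 to the vinyl carbon C8, C8 is double-bonded to C7, and C7 carries the ketone carbon C6 with its carbonyl oxygen O3. Right-hand side, both members: C2 is bonded to O3, O3 to C6, C6 is double-bonded to C7, and C8 is an aldehyde carbon with O4 as its carbonyl oxygen. The new bond is O3-C2; O4-C2 is lost. C6-C7 rises to a double bond and C8-O4 rises to a double bond, while O3-C6 drops to a single bond and C7-C8 drops to a single bond. On each side the varied group sits on C7, an atom whose own bonds change, at the meeting point of C6-C7 and C7-C8. C7 lies two bonds from O3 and two from O4, the oxygens that trade the acetyl group.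

The reaction energies compared are electronic ones, for the gas phase; which member has the lower, that is the more negative, reaction energy is said only for differences above 1.0 kcal/mol; structures are not part of the comparison: reactants and products are those optimised at B3LYP-D3(BJ)/def2-SVP for both levels; for both members the reaction energy is taken between the reactant and the product, each at its lowest located minimum, right-hand side less left-hand side. For the reaction energy at B3LYP-D3(BJ)/def2-SVP the calculation returns 3.8 kcal/mol for the cyanomethyl member and 5.9 kcal/mol for the cyclobutyl member; the difference comes to 2.1 kcal/mol, and the lower value belongs to the cyanomethyl member. At ωB97M-V/def2-TZVP the reaction energy of the cyanomethyl member is 3.8 kcal/mol and that of the cyclobutyl member 5.6 kcal/mol: a difference of 1.8 kcal/mol, and the cyanomethyl member lies lower. Subtracting the cyanomethyl member's reaction energy from the cyclobutyl member's gives the energy of a formal exchange: the cyclobutyl member's reaction forwards, the cyanomethyl member's backwards. Putting ωB97M-V/def2-TZVP in place of B3LYP-D3(BJ)/def2-SVP shifts the cyanomethyl member's reaction energy by 0.0 kcal/mol and the cyclobutyl member's by -0.3 kcal/mol; with its sign, the difference is +2.1 kcal/mol before and +1.8 kcal/mol after the change, 0.3 kcal/mol apart. The count for this class covers 310 pairs built from 234 reactions: 0.3 kcal/mol is the median size of a difference's change, 0.3 kcal/mol that of a reaction energy's shift; in eight pairs out of ten the change is 0.8 kcal/mol or less; for the 83 pairs that can be ranked at B3LYP-D3(BJ)/def2-SVP, the ranking at ωB97M-V/def2-TZVP is the same in 56, reversed in none and too close to call in 27; this pair was itself counted. For a pair of the class that was not counted, the difference at ωB97M-V/def2-TZVP can be put equal to the one at B3LYP-D3(BJ)/def2-SVP, a rule that is off by 0.8 kcal/mol or less eight times out of ten; the lower member stays the lower in 56 of 83 pairs that can be ranked; single reaction energies are shifted no more than differences in this class: 0.3 kcal/mol against 0.3 kcal/mol in the median; agreement between the two settings is counted; the accuracy of either level is a separate matter. Held against that rule, this pair's difference changes by 0.3 kcal/mol, within the rule's 0.8 kcal/mol; the ranking is the same both times: the cyanomethyl member lies lower at B3LYP-D3(BJ)/def2-SVP and at ωB97M-V/def2-TZVP.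

How often such an estimate holds was counted on some computed cases of the class; for further cases it may hold less often.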